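The bonds to be made and broken are read from the labels of the step as drawn: `CS[C:2]([O:9][C@@H:4](C(F)(F)F)[CH2:7]C)=[S:1]>>C/[CH:7]=[CH:4]\C(F)(F)F.CS[C:2](=[O:9])[SH:1]`. The step drawn here, read from left to right, is a Chugaev elimination.

The reactant, `C[CH2:7][C@@H:4]([O:9][C:2](=[S:1])SC)C(F)(F)F`, is a xanthate. Its central carbon C2 bears three atoms: the thiocarbonyl sulfur S1, the sulfur of a methylthio group and the oxygen O9. O9 links C2 to the alkyl part of the molecule, where C4 is the stereocentre. C4 carries O9, a trifluoromethyl group, one hydrogen and C7. C7 is a methylene carbon; it bears H7, a second hydrogen and a methyl group. S1 has a double bond to C2 and no other bond. Between S1 and C7 the chain runs through C2, O9 and C4.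

One bond forms: H7-S1. Two bonds break: H7-C7 and C4-O9. Of the remaining three changes, C7-C4 rises to a double bond, O9-C2 rises to a double bond, and C2-S1 drops to a single bond. The bonds to the methyl, methylthio and trifluoromethyl groups stay as drawn. At the saddle point, the reacting atoms H7, S1, C2, O9, C4 and C7 form a ring of six atoms.

The single reactant molecule separates into two products. The alkene `C/[CH:7]=[CH:4]\C(F)(F)F` has lost the stereocentre; its new double bond has a methyl group and one hydrogen at C7, a trifluoromethyl group and one hydrogen at C4, and the two groups are drawn cis. In the second product, `CS[C:2](=[O:9])[SH:1]`, C2 now bears a carbonyl oxygen, O9, and a thiol group made of S1 and the former H7, beside its methylthio group.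

B3LYP-D3(BJ)/def2-SVP for energies, geometries and harmonic frequencies alike, an ideal gas at 298.15 K and 1 atm; in this class one molecule passes through the saddle point, and barriers count from the reactant at its lowest located minimum. The Gibbs free energy of activation is the electronic barrier plus the changes in zero-point energy and thermal enthalpy, plus the entropy term, which is minus the temperature times the change in entropy. A correction of -3.5 kcal/mol leads from 40.4 kcal/mol in electronic energy to 36.9 kcal/mol in free energy. Over 109 counted reactions of the class: a median of -4.8 kcal/mol, -5.9 kcal/mol to -3.2 kcal/mol for four in five; here it lies inside that range. Among these reactions a correction of -4.8 kcal/mol brought the electronic barrier to the one in free energy, within a margin of 1.6 kcal/mol, in at least four cases in five. Here: 35.6 kcal/mol with the median correction, 36.9 kcal/mol by the calculation: 1.3 kcal/mol apart, inside the margin. With the geometries unchanged, a better level, ωB97M-V/def2-TZVP, gives this step an electronic barrier of 47.7 kcal/mol.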